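Trust nothing here that cannot be checked, and start at the reactant end of the path, with the reaction as drawn: `COC(=O)[C:9]1=[C:6](OC(C)=O)[C@H:2]2CC[C@@H:1]1[C:3]2=[O:8]>>COC(=O)[C:9]1=[CH:1]CC[CH:2]=[C:6]1OC(C)=O.[C-:3]#[O+:8]`.

The step drawn here, read from left to right, is a cheletropic loss of carbon monoxide from a cyclic ketone to a diene.

Now read the left side atom by atom. C3 carries O8 as a ketone and has two further bonds, to the ring carbons C1 and C2, which makes it a one-carbon bridge. C1 is bonded to C9, and C9 bears the ester group. C2 is bonded to C6, and C6 bears the acetoxy group. C9 and C6 share the drawn double bond. Two methylene carbons complete the link between C2 and C1, so C1, C9, C6, C2 and those two methylene carbons make a six-membered ring, with C3 spanning it. The neighbours of C1 and C2 carry different groups, so C2-C3 and C1-C3 are two different bonds.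

The right side shows what must change. Two bonds break, C2-C3 and C1-C3, and C3 and O8 leave as carbon monoxide, with a formal minus charge on C3 and a formal plus charge on O8. The six-membered ring stays. C2-C6 rises to a double bond. C9-C1 rises to a double bond. C6-C9 drops to a single bond. C3-O8 rises to a triple bond.

Unless the sentence names something else, read every energy as electronic energy at B3LYP-D3(BJ)/def2-SVP in the gas phase and every barrier as measured from the minimum at the reactant end of the path. The bond orders are of Wiberg's kind, in the IAO basis and the charges are IAO charges.

Keep an eye on C3. What do C2-C3 and C1-C3 measure at a point on the climb? Once 23% of the stretch of the path in which the bonds change lies behind, the electronic energy at B3LYP-D3(BJ)/def2-SVP in the gas phase has come to 19.4 kcal/mol above the minimum at the reactant end of the path; C2-C3 measures 1.99 Å (bond order 0.60), C1-C3 measures 1.59 Å (0.88).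

Do C2-C3 and C1-C3 break together or one after the other? Along the path C1-C3 lags behind C2-C3. For each bond separately, C2-C3 is half changed at 39% of the stretch of the path in which the bonds change, and C1-C3 is half changed at 56% of that stretch.

Where does the transition state lie? The transition state comes at 56% of that stretch.

How high is that saddle point? The calculation gives a 32.5 kcal/mol barrier at B3LYP-D3(BJ)/def2-SVP in the gas phase, in electronic energy, above the minimum at the reactant end of the path. Beside it stands a 35.7 kcal/mol barrier at ωB97M-V/def2-TZVP//B3LYP-D3(BJ)/def2-SVP in the gas phase, in electronic energy, above the minimum at the reactant end of the path.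

Which of the two bonds at C3 has gone further at that saddle point? C2-C3 is further along than C1-C3 at the transition state.

And how far have both gone, judged by bond order? The two breaking bonds have made 59% of their change in bond order at the transition state, on average: by that measure (under 40% early, over 60% late) it is central; where it lies on the way, in per cent of the stretch, is another measure.

The path runs in one stage.

What remains of C2-C3 and C1-C3 further on? Once 76% of the stretch of the path in which the bonds change lies behind, the electronic energy at B3LYP-D3(BJ)/def2-SVP in the gas phase has come to 26.9 kcal/mol above the minimum at the reactant end of the path; C2-C3 measures 2.51 Å (bond order 0.11), C1-C3 measures 2.25 Å (0.19).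

The path goes on beyond the point at 76% of that stretch: the energy there is still 19.9 kcal/mol above the minimum at the product end of the path. The step has a reaction energy of 7.0 kcal/mol at B3LYP-D3(BJ)/def2-SVP in the gas phase, in electronic energy, between the minima at the two ends of the path.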